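Start with what the drawing alone settles. In `[CH2:3]=[N+:6]=[N-:7]` the methylene carbon C3 is bonded to N6, which carries the formal positive charge, and N6 is bonded to the terminal N7, which carries the formal negative charge. In `COC[C:1](C(=O)OC)=[CH2:8]` the alkene carbon C1 bears two groups, a methoxymethyl group and a methyl ester group, while its neighbour C8 is a plain methylene end. The product `COC[C@:1]1(C(=O)OC)[CH2:3][N:6]=[N:7][CH2:8]1` is a ring of five atoms as drawn. Two bonds form: C3-C1 is a new bond, and N7-C8 is a new bond. In the same step C3-N6 drops to a single bond and C1-C8 drops to a single bond. At the saddle point the reacting atoms form a ring of five atoms, and the ester carbonyl group is s-trans to the reacting C1-C8 double bond.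

What has to be fixed before any energy is quoted? The convention: barriers are counted from the separated molecules; unless something else is named they are given in electronic energy, in the gas phase, at B3LYP-D3(BJ)/def2-SVP. The saddle point and the minima on both sides were optimised at that level, and every other level is a single point on those structures.

How does the barrier of this one saddle point differ once the level is changed? A sceptic asks for each change separately. Staying with the def2-SVP basis, the dispersion term is the item to isolate: at B3LYP-D3(BJ)/def2-SVP, in electronic energy, the D3(BJ) dispersion term lowers the barrier, counted from the separated molecules, by 8.5 kcal/mol. Next comes the other basis set: in electronic energy in the gas phase, the change from B3LYP-D3(BJ)/def2-SVP to B3LYP-D3(BJ)/6-31G(d)//B3LYP-D3(BJ)/def2-SVP lowers the barrier, counted from the separated molecules, by 2.3 kcal/mol. Then the two remaining levels. In electronic energy in the gas phase, the change from B3LYP-D3(BJ)/def2-SVP to ωB97M-V/def2-TZVP//B3LYP-D3(BJ)/def2-SVP raises the barrier, counted from the separated molecules, by 3.5 kcal/mol. In electronic energy in the gas phase, the change from B3LYP-D3(BJ)/def2-SVP to ωB97X-D/def2-TZVP//B3LYP-D3(BJ)/def2-SVP raises the barrier, counted from the separated molecules, by 5.7 kcal/mol.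

Which numbers stand behind these shifts? The geometry's own level yields a barrier of 10.4 kcal/mol in electronic energy above the separated molecules at B3LYP-D3(BJ)/def2-SVP in the gas phase. Leaving the dispersion term out, the calculation finds a barrier of 18.9 kcal/mol in electronic energy above the separated molecules at B3LYP/def2-SVP//B3LYP-D3(BJ)/def2-SVP in the gas phase. The second basis set brings a barrier of 8.1 kcal/mol in electronic energy above the separated molecules at B3LYP-D3(BJ)/6-31G(d)//B3LYP-D3(BJ)/def2-SVP in the gas phase. The single point that comes next has a barrier of 13.9 kcal/mol in electronic energy above the separated molecules at ωB97M-V/def2-TZVP//B3LYP-D3(BJ)/def2-SVP in the gas phase. The list of barriers closes with a barrier of 16.1 kcal/mol in electronic energy above the separated molecules at ωB97X-D/def2-TZVP//B3LYP-D3(BJ)/def2-SVP in the gas phase.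

And what of the energy of the step as a whole, from the two molecules to the ring? In the same order of levels, the computed values begin with a reaction energy of -32.6 kcal/mol in electronic energy between the separate, relaxed molecules of the two sides at B3LYP-D3(BJ)/def2-SVP in the gas phase. The next entry is a reaction energy of -26.0 kcal/mol in electronic energy between the separate, relaxed molecules of the two sides at B3LYP/def2-SVP//B3LYP-D3(BJ)/def2-SVP in the gas phase. There comes then a reaction energy of -36.5 kcal/mol in electronic energy between the separate, relaxed molecules of the two sides at B3LYP-D3(BJ)/6-31G(d)//B3LYP-D3(BJ)/def2-SVP in the gas phase. The fourth level has a reaction energy of -38.3 kcal/mol in electronic energy between the separate, relaxed molecules of the two sides at ωB97M-V/def2-TZVP//B3LYP-D3(BJ)/def2-SVP in the gas phase. The fifth has a reaction energy of -35.6 kcal/mol in electronic energy between the separate, relaxed molecules of the two sides at ωB97X-D/def2-TZVP//B3LYP-D3(BJ)/def2-SVP in the gas phase.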